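`O=[C:3]([N-:4][Cl:2])[C:9]1(c2ccccc2Cl)CCC1`

Notes to self: one step, one saddle point, and the barrier quoted as several numbers.

Start with what is drawn. C3 is a carbonyl carbon, bonded to the oxygen, to N4 and to C9. N4 carries the negative charge and also Cl2. C9 is quaternary, with C3, a chlorophenyl group and two ring carbons around it. The saturated ring of the anion has four carbons.

The step as drawn: `O=[C:3]([N-:4][Cl:2])[C:9]1(c2ccccc2Cl)CCC1>>O=[C:3]=[N:4][C:9]1(c2ccccc2Cl)CCC1.[Cl-:2]`.

As drawn, from left to right, this step is a Hofmann rearrangement of an N-haloamide anion to an isocyanate and a halide ion.

Reading the two sides against each other: C9-N4 forms, C9-C3 breaks, N4-Cl2 breaks, and C3-N4 rises to a double bond. So C9 moves from C3 to N4 and keeps its ring and its chlorophenyl group, while Cl2 leaves as chloride. The chlorine on the phenyl ring stays where it is.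

Open questions. How high is the saddle point above the anion? Which value does it take once the bare electronic energy gives way to other kinds of energy? How far does it travel when the functional changes on fixed geometries? Where does the step end?

Convention for these notes: unless something else is named, an energy here is an electronic energy at ωB97M-V/def2-TZVP on geometries from B3LYP-D3(BJ)/ma-def2-SVP (with p functions on hydrogen) in a conductor-like polarizable continuum model of water and a barrier is counted from the reactant at its lowest located minimum; the geometries were optimised in that medium too.

The reference value for the saddle point is a 24.1 kcal/mol barrier at ωB97M-V/def2-TZVP//B3LYP-D3(BJ)/ma-def2-SVP (with p functions on hydrogen) in a conductor-like polarizable continuum model of water, in electronic energy, above the reactant at its lowest located minimum.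

Now the kinds of energy, one at a time. With zero-point energy included, the step has a 22.2 kcal/mol barrier at ωB97M-V/def2-TZVP//B3LYP-D3(BJ)/ma-def2-SVP (with p functions on hydrogen) in a conductor-like polarizable continuum model of water, in electronic energy with zero-point energy, above the reactant at its lowest located minimum. Enthalpy places it at a 22.6 kcal/mol barrier at ωB97M-V/def2-TZVP//B3LYP-D3(BJ)/ma-def2-SVP (with p functions on hydrogen) in a conductor-like polarizable continuum model of water, in enthalpy, above the reactant at its lowest located minimum. The harmonic treatment of free energy gives a 21.1 kcal/mol barrier at ωB97M-V/def2-TZVP//B3LYP-D3(BJ)/ma-def2-SVP (with p functions on hydrogen) in a conductor-like polarizable continuum model of water, in free energy (harmonic, 1 atm), above the reactant at its lowest located minimum. Treating the low modes after Grimme gives a 21.6 kcal/mol barrier at ωB97M-V/def2-TZVP//B3LYP-D3(BJ)/ma-def2-SVP (with p functions on hydrogen) in a conductor-like polarizable continuum model of water, in free energy (low modes after Grimme, 1 atm), above the reactant at its lowest located minimum.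

The standard state of a dissolved species is the reference concentration or pressure to which its free energy is referred. Switching that reference, the harmonic treatment stands at a 21.1 kcal/mol barrier at ωB97M-V/def2-TZVP//B3LYP-D3(BJ)/ma-def2-SVP (with p functions on hydrogen) in a conductor-like polarizable continuum model of water, in free energy (harmonic, 1 M), above the reactant at its lowest located minimum. The Grimme treatment stands at a 21.6 kcal/mol barrier at ωB97M-V/def2-TZVP//B3LYP-D3(BJ)/ma-def2-SVP (with p functions on hydrogen) in a conductor-like polarizable continuum model of water, in free energy (low modes after Grimme, 1 M), above the reactant at its lowest located minimum.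

Next, keep the structures and swap the functional and basis set: the barrier in electronic energy above the reactant at its lowest located minimum in a conductor-like polarizable continuum model of water, always with the saddle point and the minima on both sides as optimised at B3LYP-D3(BJ)/ma-def2-SVP (with p functions on hydrogen), comes to 15.4 kcal/mol at B3LYP-D3(BJ)/ma-def2-SVP (with p functions on hydrogen), 16.7 kcal/mol at B3LYP-D3(BJ)/def2-TZVP, 24.1 kcal/mol at M06-2X/def2-TZVP, 21.3 kcal/mol at PBE0-D3(BJ)/def2-TZVP and 24.1 kcal/mol at ωB97M-V/def2-TZVP.

Last, where the step leads. The step shows a reaction energy of -38.5 kcal/mol at ωB97M-V/def2-TZVP//B3LYP-D3(BJ)/ma-def2-SVP (with p functions on hydrogen) in a conductor-like polarizable continuum model of water, in electronic energy, between the minima at the two ends of the path. The path shows a reaction energy of -46.0 kcal/mol at B3LYP-D3(BJ)/ma-def2-SVP (with p functions on hydrogen) in a conductor-like polarizable continuum model of water, in electronic energy, between the minima at the two ends of the path.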